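`CC(C)(C)[C:8](=[CH2:7])[CH2:4][O:2][C:6](C)=[S:9]`

Take the ring of six atoms in which the bonds change: O2, C4, C8, C7, S9 and C6. You will find them all in the reaction as drawn: `CC(C)(C)[C:8](=[CH2:7])[CH2:4][O:2][C:6](C)=[S:9]>>CC(C)(C)[C:8]([CH2:7][S:9][C:6](C)=[O:2])=[CH2:4]`. The step drawn here, read from left to right, is a concerted [3,3] rearrangement of an O-allylic thiono compound to the S-allylic thiolo compound.

Now read the left-hand structure with me. What is bonded to what? C4 is a methylene carbon that carries O2, and O2 is joined to C6. C6 bears a methyl group and a double bond to S9. C4 is also joined to C8, which bears the tert-butyl group and a double bond to the methylene carbon C7. Count the ring round with your finger: C4 to O2, O2 to C6, C6 to S9, S9 across to C7, C7 to C8, C8 back to C4. On the left, five of those six links are drawn bonds, and the link from S9 to C7 is the one still missing.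

Now the right-hand structure. What has changed? S9-C7 forms and O2-C4 breaks. C6-O2 rises to a double bond, and so does C4-C8. S9-C6 drops to a single bond, and so does C8-C7. The methyl group stays on C6 and the tert-butyl group stays on C8.

Two conventions, and then we walk the path. Energies are given in electronic energy at B3LYP-D3(BJ)/def2-SVP in the gas phase, unless something else is named, and a barrier is counted from the minimum at the reactant end of the path. Also, the bond orders are of Wiberg's kind, in the IAO basis.

Walk with me from the reactant end, with your eye on S9-C7 and O2-C4: 26% of the way along the stretch of the path in which the bonds change the electronic energy at B3LYP-D3(BJ)/def2-SVP in the gas phase lies 26.1 kcal/mol above the minimum at the reactant end of the path; S9-C7 measures 2.65 Å (bond order 0.19), O2-C4 measures 1.79 Å (0.58).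

Where does the transition state lie? The transition state lies at 35% of the stretch of the path in which the bonds change. How high does it stand? The climb comes out as a barrier of 27.5 kcal/mol in electronic energy above the minimum at the reactant end of the path at B3LYP-D3(BJ)/def2-SVP in the gas phase. Beside it stands a barrier of 33.3 kcal/mol in electronic energy above the minimum at the reactant end of the path at ωB97M-V/def2-TZVP//B3LYP-D3(BJ)/def2-SVP in the gas phase. How far have the bonds come there? Judged by how far the bond changes have come at the transition state, 42% on average (under 40% early, over 60% late), the transition state is central; the per cent of the stretch says where it lies on the way, which is another measure. The path has a single stage.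

Now look again at S9-C7 and O2-C4: 77% of the way along the stretch of the path in which the bonds change the electronic energy at B3LYP-D3(BJ)/def2-SVP in the gas phase lies 15.1 kcal/mol above the minimum at the reactant end of the path; S9-C7 measures 2.22 Å (bond order 0.76), O2-C4 measures 2.31 Å (0.07). At 77% of that stretch the path is not yet at its end: the energy there lies 26.9 kcal/mol above the minimum at the product end of the path. The calculation gives a reaction energy in electronic energy between the minima at the two ends of the path at B3LYP-D3(BJ)/def2-SVP in the gas phase that comes to -11.8 kcal/mol.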